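Groups at the reacting atoms: `COC(=O)[c:6]1[n:10][n:7][cH:2][n:3][n:9]1` is a six-membered ring of four nitrogens and two carbons, with a methyl ester group on C6 and a hydrogen on C2. Each of these two carbons has two ring nitrogens next to it: N9 and N10 at C6, N3 and N7 at C2. The partner `c1cncc([C:11]#[CH:1])c1` is a terminal alkyne: C1 carries a hydrogen, and C11 carries a pyridine ring, attached through the ring carbon meta to the ring nitrogen. Whole reaction as drawn: `COC(=O)[c:6]1[n:10][n:7][cH:2][n:3][n:9]1.c1cncc([C:11]#[CH:1])c1>>COC(=O)[C@@:6]12[N:10]=[N:7][C@@H:2]([N:3]=[N:9]1)[C:11](c1cccnc1)=[CH:1]2`. The step drawn here, read from left to right, is a Diels-Alder reaction of an azine with an alkyne.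

Two bonds form, C6-C1 and C2-C11. Note the pairing: the ester-bearing carbon C6 bonds to the hydrogen-bearing alkyne end C1, and the hydrogen-bearing ring carbon C2 bonds to C11, the alkyne carbon with the pyridine ring. The triple bond C1-C11 drops to a double bond. On the C6 side, C6-N9 and C6-N10 drop to single bonds; on the C2 side, N3-C2 and N7-C2 drop to single bonds. N9-N3 and N10-N7 rise to double bonds. New in `COC(=O)[C@:6]12[CH:1]=[C:11](c3cccnc3)[C@H:2]([N:3]=[N:9]1)[N:7]=[N:10]2` is the bicyclic skeleton: C6 and C2 are bridgeheads, joined by three two-atom bridges, one of carbon and two of nitrogen. C6 now bears the ester group, N9, N10 and C1; C2 bears its hydrogen, N3, N7 and C11.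

Both barriers start from the separated molecules; B3LYP-D3(BJ)/def2-SVP, gas phase, is the level of geometries, harmonic frequencies and energies alike; in this class two molecules meet at the saddle point. A barrier with zero-point energy is the electronic barrier plus the change in the energy that vibrations retain at absolute zero. This step's barrier goes from 10.6 kcal/mol in electronic energy to 11.2 kcal/mol with zero-point energy: by +0.6 kcal/mol. The corrections of 182 counted steps of the class have a median of +1.1 kcal/mol; four fifths lie from +0.8 kcal/mol to +1.5 kcal/mol; the step told here lies under that range. The rule to carry over: electronic barrier plus 1.1 kcal/mol gives the barrier with zero-point energy, within 0.4 kcal/mol for at least four in five counted steps. 10.6 kcal/mol plus 1.1 kcal/mol makes 11.7 kcal/mol; computed: 11.2 kcal/mol; the gap, 0.5 kcal/mol, lies outside the margin.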